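Which bonds have to be made and broken in `C[c:1]1[n:3][n:7][cH:6][n:5][n:10]1.CS[C:8]#[CH:11]>>CS[C:8]1=[CH:11][C@H:6]2[N:7]=[N:3][C@:1]1(C)[N:10]=[N:5]2`, and what does the barrier of this step come to?

As drawn, from left to right, this step is a Diels-Alder reaction of an azine with an alkyne.

Two bonds have to be made, C1-C8 and C6-C11; every other change in the drawing is a change of bond order. The azine, `C[c:1]1[n:3][n:7][cH:6][n:5][n:10]1`, is a ring of six atoms running C1, N3, N7, C6, N5, N10, in which C1 and C6 are separated by a pair of nitrogens on either side. C1 carries a methyl group and C6 a hydrogen. The alkyne, `[CH:11]#[C:8]SC`, has the triple bond C8-C11; C8 carries a methylthio group and C11 a hydrogen. C1-C8 joins the methyl-bearing ring carbon to the sulfur-bearing alkyne carbon, and C6-C11 joins the two hydrogen-bearing carbons. C8-C11 goes from a triple to a double bond. In the ring, C1-N3, C1-N10, N5-C6 and N7-C6 each drop to a single bond, while N3-N7 and N10-N5 each rise to a double bond. The product, `CS[C:8]1=[CH:11][C@H:6]2[N:7]=[N:3][C@:1]1(C)[N:10]=[N:5]2`, is a bicycle: C1 and C6 are its bridgeheads, linked by three bridges of two atoms each, and each bridgehead now bears four single bonds.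

One level throughout, B3LYP-D3(BJ)/def2-SVP, geometries and harmonic frequencies included; 298.15 K, ideal gases at 1 atm each; in this class two molecules meet at the saddle point; each barrier is taken from the separated molecules. To the electronic barrier are added the changes in zero-point energy and thermal enthalpy and the entropy term, which is minus the temperature times the change in entropy. In electronic energy the barrier is 13.3 kcal/mol, in free energy 28.2 kcal/mol: this step's correction comes to +14.9 kcal/mol. The entropy term alone comes to +14.5 kcal/mol: at the saddle point two molecules move as one unit, and free motion has turned into vibration. The corrections of 182 counted steps of the class have a median of +14.5 kcal/mol; four fifths lie from +12.5 kcal/mol to +16.4 kcal/mol; the step told here lies inside that range. For a further step of the class: its electronic barrier plus 14.5 kcal/mol, margin 2.0 kcal/mol: enough in at least four of five counted steps. This step's own sum, 27.8 kcal/mol, misses the computed 28.2 kcal/mol by 0.4 kcal/mol: inside the margin.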